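What barrier and what transition state does the calculation give for the ring-opening rearrangement `O=[C:9]1CC[C:7](O)([CH2:5]O)[O:1]1>>O=[C:9](CC[C:7](O)=[O:1])[CH2:5]O`?

The forecaster reasoned that the hydroxymethyl carbon C5 would migrate from C7 to the carbonyl carbon C9 and that O1 would let go of C9 in the same stroke. As drawn, C7 carries a hydroxyl group, the hydroxymethyl group and the ring oxygen O1, and C9 is the carbonyl carbon of the ring. The ring holds five atoms. In the product C7 belongs to a carboxylic acid, and C9 is a ketone carbon bonded to C5. C5-C9 forms, C5-C7 breaks, C9-O1 breaks, and C7-O1 rises to a double bond.

The forecaster expected the hydroxyl on C7 to push electrons into the departing C5-C7 bond. It reasoned that the carbonyl oxygen on C9 would soak up the incoming charge. The forecaster judged an uncatalysed shift with a neutral hydroxyl as sole electron source to be costly. It argued that a full carbon-carbon bond and a carbon-oxygen ester bond would both have to go in one stroke. It expected one ketone and one acid carbonyl in return. The forecaster concluded that the barrier should stand above those of typical proton-transfer or cyclisation steps. It thought that the hydroxyl and the carbonyl would both help to lower that barrier.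

For the geometry, the forecaster pictured C5 roughly midway between C7 and C9 and expected a correspondingly stretched forming C5-C9 bond. It expected C9-O1 to be stretched yet partly present, since ring opening should trail the shift slightly. The forecaster assumed a reaction close to thermoneutral or mildly exothermic, and it concluded that the transition state should stand in the middle of the path.

The energy comes first, and energies are given in electronic energy at M06-2X/def2-TZVP//B3LYP-D3(BJ)/def2-SVP in the gas phase, unless something else is named, and a barrier is counted from the minimum at the reactant end of the path. For this step the calculation gives an 83.5 kcal/mol barrier in electronic energy above the minimum at the reactant end of the path at M06-2X/def2-TZVP//B3LYP-D3(BJ)/def2-SVP in the gas phase. The blind forecast of 48.0 kcal/mol for the barrier in electronic energy above the minimum at the reactant end of the path at M06-2X/def2-TZVP//B3LYP-D3(BJ)/def2-SVP in the gas phase came out 35.5 kcal/mol too low. Between the two ends of the step the computed profile has a reaction energy of 5.9 kcal/mol in electronic energy between the minima at the two ends of the path at M06-2X/def2-TZVP//B3LYP-D3(BJ)/def2-SVP in the gas phase. At this level and between these minima, the step lies uphill of the forecaster's guess of close to thermoneutral or mildly exothermic.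

The ring bond comes next. The optimised structures place C9-O1 at 1.37 Å at the reactant end of the path and C9-O1 at 1.84 Å at the transition state. The forecast of 1.85 Å for C9-O1 came out 0.01 Å too long, which counts as a hit. The new carbon-carbon bond appears in the computed path as C5-C9 at 1.53 Å at the product end of the path and C5-C9 at 2.21 Å at the transition state. On this contact, the forecast of 2.05 Å for C5-C9 came out 0.16 Å too short. The bond that C5 leaves stands as C5-C7 at 1.53 Å at the reactant end of the path and C5-C7 at 2.16 Å at the transition state. C5-C7 at the transition state, 2.16 Å, is shorter than C5-C9, 2.21 Å. The path runs in one stage.

The electronic side of the answer needs a convention: the charges are IAO charges and the bond orders are of Wiberg's kind, in the IAO basis, at B3LYP-D3(BJ)/def2-SVP. The computed charges set a charge of -0.05 e on C5 at the reactant end of the path beside a charge of -0.21 e on C5 at the transition state. The ring oxygen shows a charge of -0.36 e on O1 at the reactant end of the path beside a charge of -0.49 e on O1 at the transition state. The carbon that holds the hydroxyl shows a charge of 0.39 e on C7 at the reactant end of the path beside a charge of 0.48 e on C7 at the transition state. The carbonyl carbon shows a charge of 0.52 e on C9 at the reactant end of the path beside a charge of 0.46 e on C9 at the transition state.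

The new bond carries a bond order of 0.29 for C5-C9. For the two bonds that break, the bond order of C5-C7 at the transition state, 0.35, and that of C9-O1, 0.39, are about the same. The carbon-oxygen bond of the coming acid group carries a bond order of 1.27 for C7-O1 at the transition state. C5-C9 stands at 30% of its change in bond order, and C5-C7 stands at 64% of its change in bond order. C9-O1 stands at 62% of its change in bond order. At the transition state, C5-C9 is less advanced than C5-C7, and at the transition state, C5-C9 is less advanced than C9-O1. By bond order, the guess that ring opening would trail the shift does not hold: C9-O1 is about level with C5-C7 and well ahead of C5-C9. The step as a whole has a synchronicity of 0.79 at the transition state, and the three forming and breaking bonds have made 52% of their change in bond order on average at the transition state. As to the look of the saddle point, the blind forecast that the transition state would be central holds: the saddle point is central.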